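`COC(=O)[C:3]#[N+:7][O-:1].c1cncc([CH:4]=[CH2:2])c1`

Notes to self on the five reacting atoms O1, N7, C3, C2 and C4, which form a ring of five atoms at the saddle point. Three come from `COC(=O)[C:3]#[N+:7][O-:1]`: C3 carries the methyl ester group, N7 has the formal positive charge, O1 the formal negative one. Two come from the vinyl group of `c1cncc([CH:4]=[CH2:2])c1`: C4 is the carbon attached to the pyridine ring and C2 is the methylene end.

Reading the product `COC(=O)[C:3]1=[N:7][O:1][C@@H:4](c2cccnc2)[CH2:2]1` against the reactants: C3-C2 forms and O1-C4 forms, so the ring closes with the pyridyl carbon bonded to oxygen and the methylene carbon bonded to the ester-bearing carbon. C3-N7 is drawn triple in the reactant and double in the product. C2-C4 drops to a single bond. That is the whole step as drawn, one saddle point between the two molecules and the ring product.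

The saddle point and the minima on both sides were optimised at B3LYP-D3(BJ)/def2-SVP in the gas phase; the other levels are single points on those structures. Questions to keep in mind: how high is the barrier at the geometry's own level? By how much does the number move when the level changes, and in which direction? What does the dispersion term do to it?

Convention before any number: barriers are counted from the separated molecules; unless something else is named they are given in electronic energy, in the gas phase, at B3LYP-D3(BJ)/def2-SVP.

Shifts come before the barriers. Staying with the same basis set and looking only at the dispersion term, at B3LYP-D3(BJ)/def2-SVP, in electronic energy, the D3(BJ) dispersion term lowers the barrier, counted from the separated molecules, by 6.5 kcal/mol. Next level in line: going from B3LYP-D3(BJ)/def2-SVP to PBE0-D3(BJ)/def2-TZVP//B3LYP-D3(BJ)/def2-SVP, in electronic energy in the gas phase, raises the barrier, counted from the separated molecules, by 2.1 kcal/mol. Then the third one: going from B3LYP-D3(BJ)/def2-SVP to ωB97M-V/def2-TZVP//B3LYP-D3(BJ)/def2-SVP, in electronic energy in the gas phase, raises the barrier, counted from the separated molecules, by 4.8 kcal/mol.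

Now the barriers themselves. As the calculation gives them, keeping the structures of the saddle point and of the minima on both sides as B3LYP-D3(BJ)/def2-SVP gave them, the barrier in electronic energy above the separated molecules in the gas phase is 5.0 kcal/mol at B3LYP-D3(BJ)/def2-SVP, 11.5 kcal/mol at B3LYP/def2-SVP, 7.1 kcal/mol at PBE0-D3(BJ)/def2-TZVP and 9.8 kcal/mol at ωB97M-V/def2-TZVP.

Reaction energies, kept apart from the barriers, same order of levels. At the geometry's own level the calculation gives a reaction energy in electronic energy between the separate, relaxed molecules of the two sides at B3LYP-D3(BJ)/def2-SVP in the gas phase that comes to -44.2 kcal/mol. Leaving the dispersion term out, it gives a reaction energy in electronic energy between the separate, relaxed molecules of the two sides at B3LYP/def2-SVP//B3LYP-D3(BJ)/def2-SVP in the gas phase that comes to -38.0 kcal/mol. The next single points give a reaction energy in electronic energy between the separate, relaxed molecules of the two sides at PBE0-D3(BJ)/def2-TZVP//B3LYP-D3(BJ)/def2-SVP in the gas phase that comes to -48.9 kcal/mol. The remaining single points give a reaction energy in electronic energy between the separate, relaxed molecules of the two sides at ωB97M-V/def2-TZVP//B3LYP-D3(BJ)/def2-SVP in the gas phase that comes to -52.6 kcal/mol.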